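`C[C:8]([CH:5]=[CH2:3])=[CH2:6].C/[N:1]=[CH:9]/c1ccncc1`

I need two new bonds in this step, C6-C9 and C3-N1: `C[C:8]([CH:5]=[CH2:3])=[CH2:6].C/[N:1]=[CH:9]/c1ccncc1>>C[C:8]1=[CH:5][CH2:3][N:1](C)[C@H:9](c2ccncc2)[CH2:6]1`. Let me read the labels. C6 is the methylene end beside C8, and C8 bears the methyl group. C3 is the other methylene end, attached to C5. C9 is the imine carbon and carries the pyridine ring. N1 carries a methyl group. No bond has to break outright. C9-N1 drops to a single bond. C6-C8 drops to a single bond, and C5-C3 does too. C8-C5 rises to a double bond. In the product, C6, C8, C5, C3, N1 and C9 make a ring of six atoms.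

The step drawn here, read from left to right, is a hetero-Diels-Alder reaction of a diene with a heterodienophile.

At the saddle point, the reacting atoms form a ring of six atoms, and the shape is exo. Now I want energies. How high is the barrier for this step? How far does that number shift when the same structures are taken to other levels? What happens to the reaction energy?

Energies are given in electronic energy at B3LYP-D3(BJ)/def2-SVP in the gas phase and a barrier is counted from the separated molecules, unless something else is named.

I note where the structures come from. The saddle point and the minima on both sides were optimised at B3LYP-D3(BJ)/def2-SVP. Every other level here is a single point on those structures.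

I start with the geometry's own level. The calculation gives a 16.1 kcal/mol barrier at B3LYP-D3(BJ)/def2-SVP in the gas phase, in electronic energy, above the separated molecules. The step as a whole carries a reaction energy of -32.0 kcal/mol at B3LYP-D3(BJ)/def2-SVP in the gas phase, in electronic energy, between the separate, relaxed molecules of the two sides. Those two numbers are my reference.

Now I change the basis set alone, to B3LYP-D3(BJ)/def2-TZVP. What happens to the barrier? Here I get a 19.9 kcal/mol barrier at B3LYP-D3(BJ)/def2-TZVP//B3LYP-D3(BJ)/def2-SVP in the gas phase, in electronic energy, above the separated molecules. Beside it stands a reaction energy of -24.6 kcal/mol at B3LYP-D3(BJ)/def2-TZVP//B3LYP-D3(BJ)/def2-SVP in the gas phase, in electronic energy, between the separate, relaxed molecules of the two sides. Set against B3LYP-D3(BJ)/def2-SVP, B3LYP-D3(BJ)/def2-TZVP//B3LYP-D3(BJ)/def2-SVP raises the barrier, counted from the separated molecules, by 3.8 kcal/mol; both barriers are in electronic energy in the gas phase.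

Next I change the functional as well, with M06-2X/def2-TZVP. How large is the shift now? This step comes out with a 21.8 kcal/mol barrier at M06-2X/def2-TZVP//B3LYP-D3(BJ)/def2-SVP in the gas phase, in electronic energy, above the separated molecules. The overall step has a reaction energy of -31.8 kcal/mol at M06-2X/def2-TZVP//B3LYP-D3(BJ)/def2-SVP in the gas phase, in electronic energy, between the separate, relaxed molecules of the two sides. Set against B3LYP-D3(BJ)/def2-SVP, M06-2X/def2-TZVP//B3LYP-D3(BJ)/def2-SVP raises the barrier, counted from the separated molecules, by 5.7 kcal/mol; both barriers are in electronic energy in the gas phase.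

One functional remains, and I have it with two basis sets. I take ωB97X-D/6-311+G(d,p) now. The step has a 21.6 kcal/mol barrier at ωB97X-D/6-311+G(d,p)//B3LYP-D3(BJ)/def2-SVP in the gas phase, in electronic energy, above the separated molecules. Its counterpart for the whole step is a reaction energy of -34.6 kcal/mol at ωB97X-D/6-311+G(d,p)//B3LYP-D3(BJ)/def2-SVP in the gas phase, in electronic energy, between the separate, relaxed molecules of the two sides. Set against B3LYP-D3(BJ)/def2-SVP, ωB97X-D/6-311+G(d,p)//B3LYP-D3(BJ)/def2-SVP raises the barrier, counted from the separated molecules, by 5.5 kcal/mol; both barriers are in electronic energy in the gas phase.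

Last, what does the other basis set give? I write down a 23.1 kcal/mol barrier at ωB97X-D/def2-TZVP//B3LYP-D3(BJ)/def2-SVP in the gas phase, in electronic energy, above the separated molecules. For the whole step I write down a reaction energy of -33.0 kcal/mol at ωB97X-D/def2-TZVP//B3LYP-D3(BJ)/def2-SVP in the gas phase, in electronic energy, between the separate, relaxed molecules of the two sides. Set against B3LYP-D3(BJ)/def2-SVP, ωB97X-D/def2-TZVP//B3LYP-D3(BJ)/def2-SVP raises the barrier, counted from the separated molecules, by 7.0 kcal/mol; both barriers are in electronic energy in the gas phase.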